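On seeing the structures the forecaster pictured a six-atom shift in which sulfur would let go of one end of the allylic unit while nitrogen would take hold of the other. The starting material is `[CH2:8]=[C:6]([CH2:5][S:1][C:4]#[N:3])O[Si](C)(C)C` and the product is `[CH2:5]=[C:6]([CH2:8][N:3]=[C:4]=[S:1])O[Si](C)(C)C`. Starting at the silicon end of the drawing, a trimethylsilyl group sits on an oxygen, and that oxygen sits on C6. C6 carries two carbons: the methylene end C8, joined by a double bond, and C5, joined by a single bond. C5 holds S1, S1 holds C4, and C4 is triple-bonded to N3. In the product N3 is bonded to C8, C4 stands between N3 and S1 in a cumulated chain, and the carbon-carbon double bond lies between C5 and C6. So the bookkeeping is plain. S1-C5 breaks and N3-C8 forms. C5-C6 rises to a double bond, and C6-C8 drops to a single bond. C4-S1 rises to a double bond, and N3-C4 drops to a double bond. The reacting atoms S1, C4, N3, C8, C6 and C5 form a ring of six atoms at the transition state.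

The forecaster reasoned that loosening S1-C5 would build positive character at C5. The forecaster mistakenly held that the oxygen lone pair on C6 should stabilise that character through the developing C5-C6 double bond, but resonance shares such a charge between the allylic ends C5 and C8, not with the middle carbon or its oxygen. Sulfur was thought to be a soft, polarisable leaving atom with a long, weak bond to carbon, so the breaking side should run ahead of the forming side. The forecaster concluded that both effects would loosen the transition state and would pull the barrier down. The forecaster expected the isothiocyanate to be the favoured isomer, which should push the transition state toward the reactant side. The forecaster inferred a stretched S1-C5 and a still long N3-C8 at the transition state. The new bond would be far from complete and the step would run downhill, so the transition state should be early.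

The first question is how high the climb is. Energies are given in free energy (low modes after Grimme, 1 atm) at ωB97M-V/def2-TZVP//B3LYP-D3(BJ)/def2-SVP in the gas phase, unless something else is named, and a barrier is counted from the minimum at the reactant end of the path. For this shift the calculation gives a barrier in free energy (low modes after Grimme, 1 atm) above the minimum at the reactant end of the path at ωB97M-V/def2-TZVP//B3LYP-D3(BJ)/def2-SVP in the gas phase that comes to 30.5 kcal/mol. The blind forecast of 22.0 kcal/mol for the barrier in free energy (low modes after Grimme, 1 atm) above the minimum at the reactant end of the path at ωB97M-V/def2-TZVP//B3LYP-D3(BJ)/def2-SVP in the gas phase was 8.5 kcal/mol too low. The step as a whole comes with a reaction energy of -3.1 kcal/mol in free energy (low modes after Grimme, 1 atm) between the minima at the two ends of the path at ωB97M-V/def2-TZVP//B3LYP-D3(BJ)/def2-SVP in the gas phase.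

Now the geometry, starting with the bond that goes. The optimised structures show S1-C5 measuring 1.86 Å at the reactant end of the path, then S1-C5 measuring 2.62 Å at the transition state. The forecast of 2.55 Å for S1-C5 was 0.07 Å too short, which counts as a hit. Turning to the other end of the ring, the product has N3-C8 measuring 1.43 Å at the product end of the path, and the saddle point has N3-C8 measuring 2.15 Å at the transition state. The forecast of 2.25 Å for N3-C8 was 0.10 Å too long, which counts as a hit.

How far has each bond come by the saddle point? By bond order is meant the Wiberg bond order in the IAO basis, by charge the IAO charge, at B3LYP-D3(BJ)/def2-SVP. The two bonds that are made and broken show a bond order of 0.31 for N3-C8 at the transition state and a bond order of 0.31 for S1-C5. Within the chain of sulfur, carbon and nitrogen the calculation has a bond order of 1.53 for C4-S1 and a bond order of 2.39 for N3-C4. In the allylic part the values are a bond order of 1.45 for C5-C6 and a bond order of 1.37 for C6-C8.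

The charges on the ring atoms can be read in pairs. Sulfur has 0.23 e on S1 at the reactant end of the path and 0.00 e on S1 at the transition state. The nitrogen shows -0.23 e on N3 at the reactant end of the path and -0.31 e on N3 at the transition state. The methylene end that receives the nitrogen has -0.36 e on C8 at the reactant end of the path and -0.18 e on C8 at the transition state.

Last comes the position of the saddle point on the path. The path runs in one stage. S1-C5 has made 67% of its change in bond order at the transition state, and N3-C8 has made 31% of its change in bond order. At the transition state, S1-C5 is further along than N3-C8. The two forming and breaking bonds have made 49% of their change in bond order on average at the transition state. The blind forecast that the transition state would be early does not hold: the saddle point is central.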